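In `CCC(=O)[N-:4][N+:5](C)=[CH2:3].C1CC1[C:7]#[CH:6]>>CCC(=O)[N:4]1[N:5](C)[CH2:3][C:7](C2CC2)=[CH:6]1`, the bonds to be made are C3-C7 and N4-C6, and no bond is drawn as broken. As drawn, from left to right, this step is a 1,3-dipolar cycloaddition of an azomethine imine to an alkyne. The azomethine imine `[CH2:3]=[N+:5](C)[N-:4]C(=O)CC` is an open chain of three atoms, C3, N5 and N4. C3 is a methylene end, double-bonded to N5. N5 carries a methyl group and a formal positive charge. N4 carries a formal negative charge and a propanoyl group, attached through its carbonyl carbon. The alkyne `[CH:6]#[C:7]C1CC1` is terminal: C6 bears a hydrogen, and C7 bears a cyclopropyl group. C3-N5 drops to a single bond, and the triple bond C7-C6 becomes a double bond. The product `CCC(=O)[N:4]1[CH:6]=[C:7](C2CC2)[CH2:3][N:5]1C` holds a new five-membered ring of N4, N5, C3, C7 and C6, and it bears no formal charges. C3 is now a ring methylene, C7 carries the cyclopropyl group on the ring double bond, and C6 bears its hydrogen and N4. Electronic energies in the gas phase, barriers from the separated molecules; both levels on geometries from B3LYP-D3(BJ)/def2-SVP. This step's barrier reads 13.0 kcal/mol at M06-2X/def2-TZVP and 11.7 kcal/mol at ωB97M-V/def2-TZVP, a move by -1.3 kcal/mol. In its class the 392 steps computed alike have a median move of -1.1 kcal/mol; between -1.6 kcal/mol and -0.5 kcal/mol fall eight of ten moves: this step lies inside that span. The ωB97M-V/def2-TZVP barrier of a next step computed alike is estimated from its M06-2X/def2-TZVP barrier by adding the class's median, and 0.6 kcal/mol is the allowance: no fewer than eight of ten counted steps lay within the allowance. If nothing is added, this step's barrier at M06-2X/def2-TZVP is 1.3 kcal/mol off the one at ωB97M-V/def2-TZVP; the median puts the sum at 11.9 kcal/mol, a distance of 0.2 kcal/mol: within the allowance. The 392 steps counted include this step.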